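How far along its path does the saddle point of this step lie, and does the step go with its class?

Start with the reaction as drawn: `N#CC[N:9]=[N+:2]=[N-:5].CO/[CH:6]=[CH:8]/C>>CO[C@H:6]1[N:9](CC#N)[N:2]=[N:5][C@@H:8]1C`. Look at the groups on the reacting atoms. In the azide, N9 is the end nitrogen that carries a substituent, a methylene group, and that methylene group carries a cyano group. N2 is the central nitrogen, with a formal positive charge. N5 is the terminal nitrogen, with a formal negative charge and no substituent. In the alkene, C6 carries a methoxy group and one hydrogen, while C8 carries a methyl group and one hydrogen.

As drawn, from left to right, this step is a 1,3-dipolar cycloaddition of an azide to an alkene.

Now go through the bonds one at a time. Two new bonds form, and each joins a nitrogen of the azide to a carbon of the alkene: N9-C6 forms, and N5-C8 forms. Across the arrow, N9-N2 drops to a single bond, and C6-C8 drops to a single bond as well. N2-N5 is drawn as a double bond on both sides of the arrow, so the drawing alone tells us nothing about that bond.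

Next, read the product. It holds one ring of five members, with three nitrogens and two carbons, and the ring runs C6, N9, N2, N5, C8 and back to C6. The two formal charges of the azide are gone, and the drawn product is neutral at every atom. The groups outside the ring come through unchanged. The methoxy group stands on C6, which is now bonded to N9. N9 still bears the methylene group with its cyano group, so those two substituents sit on neighbouring ring atoms. The methyl group stands on C8, which is now bonded to N5. C6 and C8 each bear four different groups in the product, and the drawing gives each of them a defined configuration.

At B3LYP-D3(BJ)/def2-SVP in the gas phase: electronic energies, counted from the complex of the two partners; a bond's progress is the share made of its change in Wiberg bond order between the path's two ends.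

18.9 kcal/mol up to the saddle point, -23.1 kcal/mol from end to end of the path.

At the saddle point N9-C6 measures 2.30 Å (bond order 0.23) and N5-C8 measures 2.09 Å (bond order 0.39).

At the saddle point the two forming bonds have come 32% of their way on the mean; its class, 434 steps computed alike, has a median of 35%, with eight of ten from 26% to 39%: this step lies inside that span.

These steps split at their median reaction energy, -21.0 kcal/mol: the more downhill half has its saddle points at a median of 34%, the other half at 37%: in this class the bonds have come less far at the saddle points of the more downhill steps; this step is of the more downhill half.

From class to class: of the 87 classes computed alike, the third whose median reaction energies are the most downhill (-107.9 kcal/mol to -31.5 kcal/mol) has its classes' saddle points at a median of 27%, the middle third 39%, the third at the uphill end (-9.5 kcal/mol to +39.7 kcal/mol) 51%; this step's class, at -21.0 kcal/mol, is of the middle third; for related steps textbooks know this direction, the more downhill the earlier the saddle point, as the Hammond postulate.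

Eight of ten or more of the steps of this step's class keep within 9 points of its median; allow for as much on a next step of the class; less far the more downhill that next step is.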